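`CC(=O)O/[CH:5]=[CH:2]/[CH:6]=[CH:7]/C.N#C[C:4]#[CH:8]>>CC(=O)O[C@H:5]1[CH:2]=[CH:6][C@@H:7](C)[CH:8]=[C:4]1C#N`

`CO/[CH:5]=[CH:2]/[CH:6]=[CH:7]/C.N#C[C:4]#[CH:8]>>CO[C@@H:5]1[CH:2]=[CH:6][C@H:7](C)[CH:8]=[C:4]1C#N`

The two reactions drawn here belong to one class: read from left to right, each is a Diels-Alder reaction with an alkyne as the dienophile.

Same in both the acetoxy member and the methoxy member: the alkyne and the carbon skeleton of the diene. The alkyne carries a cyano group on C4 and a hydrogen on C8. The diene is a run of four carbons, C5, C2, C6 and C7, with double bonds at C2-C5 and C7-C6 and a methyl group on C7.

Bond changes, the same for both: C7-C8 forms and C5-C4 forms, and no bond is drawn as breaking. C2-C5 drops to a single bond, C7-C6 drops to a single bond, and C6-C2 rises to a double bond. C8-C4, triple in the alkyne, is a double bond in the product.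

The one difference is the group on C5: acetoxy in the acetoxy member, methoxy in the methoxy member. Each is bound to C5 through oxygen, so the varied group sits directly on an atom that gains a bond.

Each product is a six-membered carbon ring with the varied group on C5, the cyano group on the neighbouring C4 and the methyl group on C7. C5 and C7 are stereocentres there.

The energies at both levels rest on the geometries optimised at B3LYP-D3(BJ)/def2-SVP; two barriers that lie 1.0 kcal/mol or less apart count as too close to call; the zero of both barriers is the separated molecules; the numbers compared are electronic energies in the gas phase.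

The barriers at M06-2X/def2-TZVP are 14.8 kcal/mol for the acetoxy member and 15.9 kcal/mol for the methoxy member: the acetoxy member has the lower one, by 1.1 kcal/mol.

At ωB97M-V/def2-TZVP the barrier is 15.5 kcal/mol for the acetoxy member and 16.7 kcal/mol for the methoxy member; between the two lies a gap of 1.2 kcal/mol, the acetoxy member being the lower.

The change from M06-2X/def2-TZVP to ωB97M-V/def2-TZVP moves the acetoxy member's barrier by +0.7 kcal/mol and the methoxy member's by +0.8 kcal/mol; taken as the methoxy member's barrier less the acetoxy member's, the gap is +1.1 kcal/mol at M06-2X/def2-TZVP and +1.2 kcal/mol at ωB97M-V/def2-TZVP, a move of 0.1 kcal/mol.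

Over 67 counted pairs, made of 89 reactions of this class, barriers move by 0.3 kcal/mol in the median, gaps by 0.2 kcal/mol, each taken without its sign; in eight of ten pairs the gap moves by 0.3 kcal/mol at most; counted over the 41 pairs whose gap is called at M06-2X/def2-TZVP: the same order at ωB97M-V/def2-TZVP in 39, the other order in none, too close to call in 2; this pair is among those counted.

If a further pair of this class is in question, carry the gap over from M06-2X/def2-TZVP to ωB97M-V/def2-TZVP unchanged and allow 0.3 kcal/mol, which covers eight cases of ten; a single barrier moves further, though by less than twice as much: 0.3 kcal/mol in the median against 0.2 kcal/mol; none of these numbers says how accurate either level is.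

This pair's own move of the gap, 0.1 kcal/mol, lies within the 0.3 kcal/mol of eight in ten; the pair's order holds: the acetoxy member has the lower barrier at M06-2X/def2-TZVP and at ωB97M-V/def2-TZVP.

How often such an estimate holds was counted on some computed cases of the class; for further cases it may hold less often.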